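Start with what the drawing tells you: `C/[CH:6]=[CH:1]/[CH:4]=[CH2:7].c1coc(C[CH:5]=[O:2])c1>>C[C@H:6]1[CH:1]=[CH:4][CH2:7][C@@H:5](Cc2ccco2)[O:2]1`. The diene, `[CH2:7]=[CH:4]/[CH:1]=[CH:6]/C`, has four carbons in a row: C6, C1, C4 and C7. C6 carries a methyl group, and C7 is a plain methylene end. The aldehyde `[O:2]=[CH:5]Cc1ccco1` brings C5 and O2, and C5 is bonded to a methylene group on which a 2-furyl ring sits. Now swap that ring. The partner `CN(C)C(=O)C[CH:5]=[O:2]` has a dimethylcarbamoyl group on that methylene, and the diene stays untouched. Where is the change, then? The varied group is attached to the methylene next to C5, and it sits on no reacting atom.

Which bonds must change? C7-C5 forms and C6-O2 forms, and a ring closes through both of them. C5-O2 drops to a single bond. C4-C1 rises to a double bond, and C7-C4 and C1-C6 drop to single bonds.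

What would you expect from these structures alone? The forecaster reasoned that the amide carbonyl would pull electron density through the methylene link. That pull should make C5 more electrophilic. The forecaster thought that the 2-furyl ring would do little to activate the aldehyde. The forecaster concluded that the dimethylcarbamoyl member would have the lower barrier. The forecaster reasoned that the relay through a saturated carbon would keep the gap between the two barriers limited.

Here the level is ωB97M-V/def2-TZVP//B3LYP-D3(BJ)/def2-SVP in the gas phase, energies are told in electronic energy and a barrier is measured from the separated molecules, save where something else is named. Each member's transition state is the endo one; the exo paths are not compared here. Take the direction of the effect: the blind forecast that the dimethylcarbamoyl member would have the lower barrier does not hold: the barrier in electronic energy above the separated molecules at ωB97M-V/def2-TZVP//B3LYP-D3(BJ)/def2-SVP in the gas phase for the dimethylcarbamoyl member, 21.5 kcal/mol, is higher than that for the 2-furyl member, 20.3 kcal/mol. The blind forecast of 1.5 kcal/mol for the gap by which the dimethylcarbamoyl member would lie below the other, both barriers taken in electronic energy above the separated molecules at ωB97M-V/def2-TZVP//B3LYP-D3(BJ)/def2-SVP in the gas phase, came out 2.7 kcal/mol too large.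

What does the swap do to the barrier? In the calculation, the barrier in electronic energy above the separated molecules at ωB97M-V/def2-TZVP//B3LYP-D3(BJ)/def2-SVP in the gas phase of the 2-furyl member lies 1.2 kcal/mol below that of the dimethylcarbamoyl member.

Now look inside each transition state. The charges are IAO charges and the bond orders are of Wiberg's kind, in the IAO basis, at B3LYP-D3(BJ)/def2-SVP. The group stands beside C5. The bond to ask about next is C7-C5, with C6-O2 as its partner. C7-C5 is further along than C6-O2 at the transition state of the 2-furyl member, and at the transition state of the dimethylcarbamoyl member, C7-C5 is further along than C6-O2.

What about the charges on the reacting atoms, and how evenly the bonds change? The two members are about the same in the mean share of their change in bond order that the two forming bonds have made, the charge on C7, the charge on C6, the charge on C5, the charge on O2 and the synchronicity, all at the transition state. And where does each saddle point stand on its path? The transition state is central in both members.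

Where does the step end? The products are `C[C@H]1C=CC[C@@H](Cc2ccco2)O1` and `C[C@H]1C=CC[C@@H](CC(=O)N(C)C)O1`. For these two, the reaction energy in electronic energy between the separate, relaxed molecules of the two sides at ωB97M-V/def2-TZVP//B3LYP-D3(BJ)/def2-SVP in the gas phase for the dimethylcarbamoyl member, -29.8 kcal/mol, and that for the 2-furyl member, -30.6 kcal/mol, are about the same.

Finally, in the calculation the barrier in electronic energy above the separated molecules at B3LYP-D3(BJ)/def2-SVP in the gas phase for the dimethylcarbamoyl member, 16.4 kcal/mol, is higher than that for the 2-furyl member, 14.8 kcal/mol.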